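A: Read the step off the two drawings, `[CH2-:5][O+:7]=[C:6](C)C(C)[CH3:2]` and `C[C@@H:6]1[O:7][CH2:5][CH2:2][C@@H]1C`. C2-H2 breaks, C2-C5 forms and C6-H2 forms. A fourth bond, between O7 and C6, is drawn double in the reactant and single in the product.

B: Place the atoms for me.

A: C5 is the terminal methylene carbon, drawn with a negative formal charge and bonded to O7. O7 carries the positive formal charge and is doubly bonded to C6. C6 bears a methyl group and the isopropyl carbon. C2 is one of the methyl carbons of that isopropyl group, and H2 is one of its hydrogens.

B: So the new carbon-carbon bond closes a ring of five atoms, with O7 as the ring oxygen, and the former H2 sits on C6 in the product. The reacting atoms C2, H2, C6, O7 and C5 themselves form a ring of five at the saddle point. What are the distances there?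

A: For reference, the calculation gives C2-H2 at 1.09 Å in the reactant as the data set optimised it. The saddle point shows lengths of 1.37 Å for C2-H2 and 2.35 Å for C2-C5 and 1.45 Å for C6-H2 at the transition state.

B: And the product values of the two new bonds?

A: The calculation gives C2-C5 at 1.52 Å in the product as the data set optimised it and C6-H2 at 1.10 Å.

B: Lengths of different bond types are awkward to set side by side. How far has each bond come in bond order?

A: A word on the measure: the bond orders are of Wiberg's kind, in the IAO basis and the charges are IAO charges, at B3LYP-D3(BJ)/def2-SVP on the data set's geometries. On the hydrogen: C2-H2 stands at 46% of its change in bond order at the transition state, and C6-H2 stands at 44% of its change in bond order. On the ring closure: C2-C5 stands at 37% of its change in bond order.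

B: How do the two forming bonds compare in absolute bond order?

A: The bond order of C2-C5 at the transition state, 0.38, and that of C6-H2, 0.41, are about the same.

B: And the bond from O7 to C6?

A: The calculation finds an O7-C6 bond order of 1.05 at the transition state.

B: Does the saddle point look like reactant or product?

A: On average, the three forming and breaking bonds have made 42% of their change in bond order on average at the transition state. By that measure the transition state is central.

B: C5 is drawn as an anion. What charge does it carry?

A: The calculation puts a charge of -0.31 e on C5 in the reactant as the data set optimised it. At the saddle point it finds a charge of -0.17 e on C5 at the transition state.

B: Does the hydrogen show up in the imaginary mode?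

A: The saddle point has a single imaginary frequency of 1663i cm-1.

B: Now the energies. State the convention.

A: Here, what follows is electronic energy with zero-point energy at ωB97X-D3/def2-TZVP in the gas phase wherever nothing else is named, with each barrier counted from the reactant as the data set optimised it. The saddle point and the energies at ωB97X-D3/def2-TZVP come from the data set of Grambow, Pattanaik and Green, which checked that the motion of the imaginary mode fits the bonds that change and reports no path followed down from the saddle point; ours, on the data set's geometries, are the bond orders, the charges and any energy named at B3LYP-D3(BJ)/def2-SVP. The data set lists this step in the opposite direction: the side told here as the reactant is the one that it lists as the product, and the barrier told here is counted from the data set's own energies of the saddle point and of that side.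

B: How high is the climb?

A: The calculation gives a barrier in electronic energy with zero-point energy at ωB97X-D3/def2-TZVP in the gas phase (above the reactant as the data set optimised it) that comes to 52.3 kcal/mol.

B: How do the two sides compare?

A: The calculation gives a -68.5 kcal/mol reaction energy in electronic energy with zero-point energy at ωB97X-D3/def2-TZVP in the gas phase (between the two sides as the data set optimised them).

B: And the way back?

A: Opening the ring again faces a 120.8 kcal/mol reverse barrier in electronic energy with zero-point energy at ωB97X-D3/def2-TZVP in the gas phase (above the product as the data set optimised it).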